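`O=[C:6]=[C:9](F)F.[CH:4]#[CH:5]`

Two fluorines sit on C9 of `O=[C:6]=[C:9](F)F`, and two propyl chains sit on C9 of `CCC[C:9](=[C:6]=O)CCC`. C6, the carbon that bears the oxygen, stands next to C9. Each of these ketenes meets acetylene, `C#C`, and the fluoro member runs as `O=[C:6]=[C:9](F)F.[CH:4]#[CH:5]>>O=[C:6]1[C:9](F)(F)[CH:5]=[CH:4]1`. The bonds C9-C5 and C6-C4 form, and the propyl member closes its ring across the same atoms. The varied group stands on an atom that gains a bond, and it is the one difference between the two reactions.

From these structures the forecaster reasoned that the fluorines would pull electron density out of the ketene and make C6 more electrophilic. It thought that a carbon bearing two fluorines would welcome the bend toward a tetrahedral shape that the transition state requires. The small fluorines should add no cost as acetylene approaches. The propyl chains were expected to do the opposite on every count: they would donate electron density into the ketene, would resist the bend at C9 and would hinder the alkyne. The forecaster concluded that the fluoro member would have the distinctly lower barrier, and it guessed a figure for the gap.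

The level is ωB97M-V/def2-TZVP//B3LYP-D3(BJ)/def2-SVP in the gas phase and the energies are given in electronic energy, unless something else is named; a barrier is counted from the separated molecules. The blind forecast that the fluoro member would have the lower barrier holds: the barrier in electronic energy above the separated molecules at ωB97M-V/def2-TZVP//B3LYP-D3(BJ)/def2-SVP in the gas phase for the fluoro member, 11.1 kcal/mol, is lower than that for the propyl member, 33.6 kcal/mol. On the size of the difference, the blind forecast of 6.0 kcal/mol for the gap by which the fluoro member would lie below the other, both barriers taken in electronic energy above the separated molecules at ωB97M-V/def2-TZVP//B3LYP-D3(BJ)/def2-SVP in the gas phase, came out 16.5 kcal/mol too small. In the calculation, the barrier in electronic energy above the separated molecules at ωB97M-V/def2-TZVP//B3LYP-D3(BJ)/def2-SVP in the gas phase of the propyl member lies 22.5 kcal/mol above that of the fluoro member.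

What do the two transition states look like? By bond order is meant the Wiberg bond order in the IAO basis, by charge the IAO charge, at B3LYP-D3(BJ)/def2-SVP. The group that varies stands on C9. The next bond to ask about is C9-C5, and with it C6-C4. At the transition state of the fluoro member, C9-C5 is less advanced than C6-C4, and C6-C4 is further along than C9-C5 at the transition state of the propyl member. How evenly do the two forming bonds change? The optimised structures give a synchronicity of 0.49 at the transition state of the fluoro member beside a synchronicity of 0.54 at the transition state of the propyl member.

What charge sits on C9, the carbon that holds the varied group? The charge on C9 at the transition state of the fluoro member, 0.38 e, is more positive than that at the transition state of the propyl member, -0.07 e. And on its neighbour? The charge on C6 at the transition state of the fluoro member, 0.27 e, is more negative than that at the transition state of the propyl member, 0.31 e. The two acetylene carbons remain: the two members are about the same in the charge on C4 and the charge on C5, all at the transition state.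

Where on the path does each transition state stand? The transition state of the fluoro member is early, and the transition state of the propyl member is central. Where does each step end? The reaction energy in electronic energy between the separate, relaxed molecules of the two sides at ωB97M-V/def2-TZVP//B3LYP-D3(BJ)/def2-SVP in the gas phase for the propyl member, -42.3 kcal/mol, is higher than that for the fluoro member, -72.0 kcal/mol.

Last comes the progress of the two forming bonds. The mean share of their change in bond order that the two forming bonds have made at the transition state of the fluoro member, 23%, is smaller than that at the transition state of the propyl member, 42%. Does that share go along with the barrier here?

In this pair the lower barrier in electronic energy above the separated molecules at ωB97M-V/def2-TZVP//B3LYP-D3(BJ)/def2-SVP in the gas phase goes with the smaller mean share of their change in bond order that the two forming bonds have made at the transition state.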